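`N#C[C:4]1=[C:1](c2ccccc2F)[C@H:3]2O[C@@H:5]1[CH:6]=[CH:8]2>>N#C[c:4]1[c:1](-c2ccccc2F)[cH:3]o[cH:5]1.[CH:8]#[CH:6]`

`N#C[C:4]1=[C:1](c2ccco2)[C@H:3]2O[C@@H:5]1[CH:6]=[CH:8]2>>N#C[c:4]1[c:1](-c2ccco2)[cH:3]o[cH:5]1.[CH:8]#[CH:6]`

One class holds both reactions shown: taken from left to right as drawn, either one is a retro-Diels-Alder loss of an alkyne from a 7-oxanorbornadiene to a furan.

The 2-fluorophenyl member and the 2-furyl member share one left-hand skeleton: a six-membered carbon ring of C1, C3, C8, C6, C5 and C4, with an oxygen atom bridging C3 and C5, a double bond between C1 and C4, a second double bond between C6 and C8, and a cyano group on C4. They also share every bond change. On the right-hand side of each reaction stand two separate molecules: a furan, whose five-membered ring holds the oxygen atom, C3, C1, C4 and C5, and ethyne, made up of C6 and C8. The bonds C3-C8 and C5-C6 are gone. C3-C1 and C4-C5 rise to double bonds, C1-C4 drops to a single bond, and C6-C8 rises to a triple bond. No new bond joins two atoms that are unbonded on the left-hand side. The one group that is changed stands on C1 on both sides. In the 2-fluorophenyl member it is a benzene ring with a fluorine atom on the carbon next to the one bonded to C1; in the 2-furyl member it is a furan ring bonded to C1 through the carbon next to its oxygen atom. C1 is itself an atom whose bonds change, and it is next to C3, an atom of a broken bond. C5, another such atom, is two bonds from C1, through C4.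

Reactants and products keep their gas-phase structures, and the solvent model is applied to these in a single-point calculation; lower means more negative or less positive, and a lower member is named only where the two differ by more than 1.0 kcal/mol; a reaction energy is, for both members, the difference between the separate, relaxed molecules of the two sides, left-hand side subtracted from right-hand side; only the medium changes; the reaction energies stay electronic and at B3LYP-D3(BJ)/def2-SVP. In the gas phase the 2-fluorophenyl member shows a reaction energy of 19.4 kcal/mol, the 2-furyl member one of 20.4 kcal/mol; with a difference of 1.0 kcal/mol no lower member is named. The reaction energies in a conductor-like polarizable continuum model of toluene are 18.7 kcal/mol (the 2-fluorophenyl member) and 19.8 kcal/mol (the 2-furyl member); the 2-fluorophenyl member's reaction energy is the lower of the two, by 1.1 kcal/mol. Subtracting the 2-fluorophenyl member's reaction energy from the 2-furyl member's gives the energy of a formal exchange: the 2-furyl member's reaction forwards, the 2-fluorophenyl member's backwards. On going from the gas phase to the conductor-like model of toluene the reaction energy of the 2-fluorophenyl member shifts by -0.7 kcal/mol, the one of the 2-furyl member by -0.6 kcal/mol; the difference reads +1.0 kcal/mol in the gas phase and +1.1 kcal/mol in the conductor-like model of toluene and so changes by 0.1 kcal/mol. In this class, where 202 pairs of 157 reactions are counted, one reaction energy shifts by 0.6 kcal/mol and a pair's difference by 0.2 kcal/mol (median sizes); in eight pairs out of ten the difference changes by 0.4 kcal/mol at most; a lower member is named in the gas phase in 108 pairs; in the conductor-like model of toluene that member stays lower in 101, gives way in none, and the call is too close in 7; the pairs counted for the class include this pair. If a pair is a new one of this class, take the difference as it stands in the gas phase and use that value in the conductor-like model of toluene: eight pairs out of ten stay within 0.4 kcal/mol; in 101 of the 108 ranked pairs the lower member stays the same; a difference changes by 0.2 kcal/mol in the median, a reaction energy on its own shifts by 0.6 kcal/mol: at least twice as much; agreement between the two settings is counted; the accuracy of the continuum model is a separate matter. For this pair the rule is off by 0.1 kcal/mol, a miss within the 0.4 kcal/mol that covers eight pairs in ten; no ranking can be given in the gas phase; in the conductor-like model of toluene the 2-fluorophenyl member is the lower.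

How often such an estimate holds was counted on some computed cases of the class; for further cases it may hold less often.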